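Start with what sits on the reacting atoms in `CC(=O)[N-:1][N+:2](C)=[CH2:4].COC(=O)[CH:5]=[CH2:7]>>COC(=O)[C@@H:5]1[N:1](C(C)=O)[N:2](C)[CH2:4][CH2:7]1`. You have two molecules on the left. In the first, N1 carries a formal negative charge and an acetyl group, N2 carries a formal positive charge and a methyl group, and C4 is a methylene end, joined to N2 by a double bond. In the second, methyl acrylate, C5 carries the ester group and one hydrogen, and C7 is a methylene end, joined to C5 by a double bond. As drawn, from left to right, this step is a 1,3-dipolar cycloaddition of an azomethine imine to an alkene.

Which atoms meet? Read the labels across the arrow. The two methylene ends meet, and C4-C7 is a new bond. N1 meets C5, and N1-C5 is the other new bond. Look at where that puts the groups: the atom with the acetyl group bonds to the atom with the ester group, and N2, with its methyl group, takes no new bond. What becomes of the two double bonds? C4-N2 drops to a single bond, and C7-C5 drops to a single bond. And the formal charges? The product shows none on N1 or N2. What is new in it is a five-membered ring of N1, N2, C4, C7 and C5, in which C5 bears the ester group and is drawn with a defined configuration. The transition state of this step is exo, and in it the ester's carbonyl group is s-cis to the reacting C7-C5 double bond.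

Electronic energies in the gas phase, barriers from the complex of the two partners; both levels on geometries from B3LYP-D3(BJ)/def2-SVP. The two molecules first bind to a complex that lies 6.6 kcal/mol below them at B3LYP-D3(BJ)/def2-SVP; the saddle point lies above that complex and 0.1 kcal/mol below the separated molecules: hence the barriers here count from the complex. One caution: in a basis of this size each partner borrows the other's basis functions once the two are close, which lowers the complex and the transition state by a few kcal/mol against the separated molecules (basis-set superposition). From B3LYP-D3(BJ)/def2-SVP to ωB97M-V/def2-TZVP this step's barrier goes from 6.5 kcal/mol to 10.9 kcal/mol: by +4.4 kcal/mol. Of its class 133 steps are computed alike: for them that move has a median of +3.7 kcal/mol, and eight of ten lie between +2.5 kcal/mol and +4.4 kcal/mol: this step lies at the upper edge of that span. In eight of ten or more of these steps the class's median, added to the barrier at B3LYP-D3(BJ)/def2-SVP, gave the barrier at ωB97M-V/def2-TZVP to within 1.2 kcal/mol: on a next step of the class computed alike allow for that much. For this step the sum is 10.2 kcal/mol and the barrier at ωB97M-V/def2-TZVP 10.9 kcal/mol: 0.7 kcal/mol apart, within the allowance; without the median added the miss is 4.4 kcal/mol; this step is one of the 133 steps counted.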